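The ethoxy member: `CCO[C:8]1=[CH:3][CH:9]=[CH:1][C:7](C)(C)[S:5]1>>CCO[C:8](/[CH:3]=[CH:9]\[CH:1]=[C:7](C)C)=[S:5]`. The acetyl(methyl)amino member: `CC(=O)N(C)[C:8]1=[CH:3][CH:9]=[CH:1][C:7](C)(C)[S:5]1>>CC(=O)N(C)[C:8](/[CH:3]=[CH:9]\[CH:1]=[C:7](C)C)=[S:5]`. Each of the two reactions drawn here, read from left to right, is a six-electron ring opening of a 2H-thiopyran, in which the bond from sulfur to the saturated ring carbon breaks, to an open-chain thiocarbonyl compound with a cis middle double bond.

Same in both: the ring and every atom that reacts. Each reactant is a six-membered ring of one sulfur and five carbons. Going round it: S5, C8, C3, C9, C1, C7, and back to S5. C7 is the saturated ring carbon and carries two methyl groups; C8 is double-bonded to C3, and C9 to C1. As drawn, no bond forms and exactly one breaks: S5-C7. The rest of the change is in bond orders along the chain of atoms. S5-C8 rises to a double bond, C7-C1 rises to a double bond, and C9-C3 rises to a double bond, while C1-C9 drops to a single bond and C3-C8 drops to a single bond.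

Now the one difference, the group on C8. The ethoxy member has an ethoxy group there, joined through its oxygen; the acetyl(methyl)amino member has a nitrogen there, carrying a methyl group and an acetyl group. The changed group sits directly on a reacting atom: C8 keeps all its neighbours while both its ring bonds change order. The group itself takes no part in the drawn bond changes. Each product is an open chain with the thiocarbonyl at C8, which still bears its group, at one end and C7 with both methyl groups at the other.

One set of geometries, from B3LYP-D3(BJ)/def2-SVP, serves both kinds of energy, and the harmonic frequencies come from there too; a barrier means, for both members, the height above the reactant at its lowest located minimum; no lower barrier is named where the two lie within 1.0 kcal/mol; the level B3LYP-D3(BJ)/def2-SVP and the gas phase hold for every barrier here; to get the zero-point-corrected energy, the harmonic vibrations' zero-point energy is added to the electronic energy. The ethoxy member's barrier stands at 16.4 kcal/mol and the acetyl(methyl)amino member's at 26.3 kcal/mol in electronic energy, a gap of 9.9 kcal/mol with the ethoxy member as the lower. In the zero-point-corrected energy the barrier is 15.2 kcal/mol for the ethoxy member and 25.1 kcal/mol for the acetyl(methyl)amino member: the two lie 9.9 kcal/mol apart, and the ethoxy member has the lower barrier. The ethoxy member's barrier moves by -1.2 kcal/mol from electronic energy to the zero-point-corrected energy, the acetyl(methyl)amino member's by -1.2 kcal/mol; the gap, the acetyl(methyl)amino member's barrier less the ethoxy member's, stays at +9.9 kcal/mol: no move, to the tenth. Among 263 counted pairs that 242 reactions of the class form, a gap moves by 0.1 kcal/mol in the median where a barrier moves by 1.3 kcal/mol (sizes alone), and by 0.2 kcal/mol or less in eight pairs of ten; among the 160 pairs with a called gap in electronic energy the order is the same in the zero-point-corrected energy for 158, the other way round for none and too close to call for 2; this pair is among those counted. When a further pair of the class is taken up, the gap in electronic energy stands for the gap in the zero-point-corrected energy, give or take 0.2 kcal/mol in eight cases of ten; the barriers themselves move at least twice as far: 1.3 kcal/mol in the median against 0.1 kcal/mol; how true the harmonic treatment is lies outside these numbers. Here the gap moves by 0.0 kcal/mol and so lies within the 0.2 kcal/mol that eight of ten keep; the pair's order holds: the ethoxy member has the lower barrier in electronic energy and in the zero-point-corrected energy.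

How often such an estimate holds was counted on some computed cases of the class; for further cases it may hold less often.

On the same geometries the more reliable ωB97M-V/def2-TZVP gives electronic barriers of 25.4 kcal/mol for the ethoxy member and 33.5 kcal/mol for the acetyl(methyl)amino member.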